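Two bonds have to be made in `COC(=O)[C:2]1=[CH:5]C[CH:4]=[CH:3]1.C[CH:1]=[O:9]>>COC(=O)[C:2]1=[CH:3][C@H:4]2C[C@@H:5]1[O:9][C@H:1]2C`, C4-C1 and C5-O9, and C1-O9, C2-C5 and C4-C3 each drop to a single bond. As drawn, from left to right, this step is a hetero-Diels-Alder reaction of a diene with a heterodienophile. The diene `COC(=O)[C:2]1=[CH:5]C[CH:4]=[CH:3]1` is a five-membered carbon ring with double bonds at C2-C5 and C4-C3. C2 bears the methyl ester group, C3, C4 and C5 each bear one hydrogen, and a methylene group links C4 to C5. C3-C2 joins the two double bonds of the ring and rises to a double bond. The heterodienophile `C[CH:1]=[O:9]` is acetaldehyde: C1 bears a methyl group and one hydrogen, and O9 is its carbonyl oxygen. C4 and C5, the two ends of the diene, receive C1 and O9 respectively. The product `COC(=O)[C:2]1=[CH:3][C@H:4]2C[C@@H:5]1[O:9][C@H:1]2C` holds a new six-membered ring of C1, C4, C3, C2, C5 and O9, bridged across C4 and C5 by the methylene group. In it C4 bears C1, C5 bears O9, and C1 bears O9, C4, the methyl group and one hydrogen. B3LYP-D3(BJ)/def2-SVP, gas phase, for energies, geometries and harmonic frequencies alike; in this class two molecules meet at the saddle point, and both barriers count from the separated molecules. The zero-point energy is the vibrational energy left at absolute zero; the saddle point's share less the starting point's is added to the electronic barrier. This step's barrier goes from 16.9 kcal/mol in electronic energy to 19.5 kcal/mol with zero-point energy: by +2.6 kcal/mol. The class is counted over 630 steps: their median correction is +2.0 kcal/mol, and four in five of them fall between +1.4 kcal/mol and +2.5 kcal/mol; the step told here lies over that range. For a further step of the class: its electronic barrier plus 2.0 kcal/mol, margin 0.6 kcal/mol: enough in at least four of five counted steps. For this step the sum is 18.9 kcal/mol, the computed barrier 19.5 kcal/mol: a gap of 0.6 kcal/mol, inside the margin; the margin is the longer of that range's two sides from the median, so a step beyond the end nearer the median can still lie inside it.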